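Let us put on the board what the forecaster could see: the two drawn structures, the list of bonds that change, the method and the medium. What it had no access to was any computed energy, length or bond order. The reactant is `C=[C:2]=[CH:4][C:1](C)(N)[CH:3]=O`, the product `C=[C:2]([CH:3]=O)/[CH:4]=[C:1](/C)N`. C1 is the quaternary carbon that carries the methyl group, the amino group and the formyl carbon C3. C4 links C1 to C2, the middle carbon of the allene. Reading across the arrow, C1-C3 breaks and C2-C3 forms. The formyl group moves from one end of the chain C1, C4, C2 to the other, and the reacting atoms make a ring of four at the saddle point.

Now the forecast. The forecaster pictured the formyl carbon bridging C1 and C2, partly bonded to both. It reasoned that the amino group on C1 would feed electron density toward the stretching bond and steady any positive character there. It thought that the formyl group should let the migrating carbon tolerate extra electron density, so that stretching the old bond would cost less than in an unassisted shift. The forecaster argued that trading a cumulated allene and an isolated aldehyde for a conjugated chain ending in an enamine nitrogen should release much energy. From that driving force it expected an early saddle point, with the breaking bond moderately stretched and the forming bond expected to be somewhat longer. The forecaster assumed that the bridged geometry and the breaking of a sigma bond would still keep the barrier from being small.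

We turn to the geometry that comes out of the optimisation. We start from C1-C3 measuring 1.54 Å at the reactant end of the path. The saddle point has C1-C3 measuring 2.12 Å at the transition state. For this breaking bond, the forecast of 1.98 Å for C1-C3 came out 0.14 Å too short, which counts as a hit. The new contact appears as C2-C3 measuring 2.14 Å, on its way to C2-C3 measuring 1.50 Å at the product end of the path. The blind forecast of 2.12 Å for C2-C3 at the transition state came out 0.02 Å too short, which counts as a hit.

Next we ask how high the saddle point lies. A convention before any energy goes on the board: barriers are counted from the minimum at the reactant end of the path; unless something else is named they are given in electronic energy, in the gas phase, at ωB97M-V/def2-TZVP//B3LYP-D3(BJ)/def2-SVP. The step as a whole has a reaction energy of -22.9 kcal/mol in electronic energy between the minima at the two ends of the path at ωB97M-V/def2-TZVP//B3LYP-D3(BJ)/def2-SVP in the gas phase. For the climb we write up that on the geometries optimised at B3LYP-D3(BJ)/def2-SVP, the saddle point's and those of the minima on both sides, the barrier in electronic energy above the minimum at the reactant end of the path in the gas phase comes to 48.4 kcal/mol at B3LYP-D3(BJ)/def2-SVP, 52.8 kcal/mol at M06-2X/def2-TZVP and 54.7 kcal/mol at ωB97M-V/def2-TZVP. As to the height, the blind forecast of 32.0 kcal/mol for the barrier in electronic energy above the minimum at the reactant end of the path at ωB97M-V/def2-TZVP//B3LYP-D3(BJ)/def2-SVP in the gas phase came out 22.7 kcal/mol too low.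

What remains is where along the path the saddle point stands, and for that we need bond orders; by bond order is meant the Wiberg bond order in the IAO basis, by charge the IAO charge, at B3LYP-D3(BJ)/def2-SVP. In the calculation, C1-C3 has covered 71% of the way to its product bond order at the transition state, while C2-C3 has covered 32% of the way to its product bond order. We also note that on average the two forming and breaking bonds stand at 51% of their change in bond order. On the position of the saddle point, the blind forecast that the transition state would be early does not hold: the saddle point is central.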